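I start at the reactant end of the path, with two molecules and every bond as drawn. Here is the reaction on the page: `CC[N+:4](=[CH2:3])[O-:6].CC(=O)OCC[C:8]#[CH:2]>>CC[N:4]1[CH2:3][CH:2]=[C:8](CCOC(C)=O)[O:6]1`.

On the left is the nitrone `[CH2:3]=[N+:4]([O-:6])CC`. N4 carries the ethyl group and the positive charge, it is double-bonded to the methylene carbon C3, and it holds O6, which carries the negative charge. The other partner is `[CH:2]#[C:8]CCOC(C)=O`, a terminal alkyne. C2 is the end carbon with its one hydrogen, and C8 carries a two-carbon chain that ends in an acetate ester. The ester group is drawn alike on both sides of the arrow.

As drawn, from left to right, this step is a 1,3-dipolar cycloaddition of a nitrone to an alkyne.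

As with any planned reaction, the bookkeeping comes first. Two bonds form, C3-C2 and O6-C8. C3-N4 drops to a single bond. The triple bond C2-C8 is drawn as a double bond on the right. The product `CC[N:4]1[CH2:3][CH:2]=[C:8](CCOC(C)=O)[O:6]1` holds a ring of five atoms, with N4, C3, C2, C8 and O6 in that order around it, and the chain stays on C8. O6 is bonded to N4 on both sides of the drawing, so the ring closes through that link. The hydrogen on C2 stays on C2, and C3 keeps its two hydrogens.

Energies and bond orders come next, and they need a footing. What follows is electronic energy at B3LYP-D3(BJ)/def2-SVP in the gas phase, with each barrier counted from the complex of the two partners, wherever nothing else is named. Bond orders are Wiberg bond orders in the IAO basis and charges are IAO charges.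

The atoms to watch are C3 and C2 in one pair, O6 and C8 in the other. 26% into the stretch of the path in which the bonds change, the electronic energy at B3LYP-D3(BJ)/def2-SVP in the gas phase stands at 12.0 kcal/mol above the complex of the two partners; C3-C2 is 2.30 Å long (bond order 0.22), O6-C8 is 2.30 Å long (0.17). The path has a single stage.

Where does the transition state lie? The transition state is reached at 37% of the stretch of the path in which the bonds change.

How high is that top? The calculation finds a 13.5 kcal/mol barrier above the complex of the two partners, in electronic energy at B3LYP-D3(BJ)/def2-SVP in the gas phase. Beside it stands a 17.5 kcal/mol barrier above the complex of the two partners, in electronic energy at ωB97M-V/def2-TZVP//B3LYP-D3(BJ)/def2-SVP in the gas phase.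

Does that transition state count as early or late? Early or late is judged here by the bond orders: on average the two forming bonds have come 31% of their way at the transition state (early under 40%, late over 60%), which makes it early; the place on the way, in per cent of the stretch, is a second measure.

Back to the two new bonds, C3-C2 and O6-C8, at the next stop on the path. 49% into the stretch of the path in which the bonds change, the electronic energy at B3LYP-D3(BJ)/def2-SVP in the gas phase stands at 11.3 kcal/mol above the complex of the two partners; C3-C2 is 1.99 Å long (bond order 0.56), O6-C8 is 2.08 Å long (0.42).

The point at 49% of that stretch is not the path's end: its energy stands 56.2 kcal/mol above the minimum at the product end of the path. The step as a whole carries a reaction energy that comes to -44.9 kcal/mol between the minima at the two ends of the path, in electronic energy at B3LYP-D3(BJ)/def2-SVP in the gas phase.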